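The trifluoromethyl member: `C[C:9]([CH3:8])=[CH:5]/[CH:4]=[N:3]/C(F)(F)F>>C[C:9](=[CH2:8])/[CH:5]=[CH:4]\[NH:3]C(F)(F)F`. The cyclopropyl member: `C[C:9]([CH3:8])=[CH:5]/[CH:4]=[N:3]/C1CC1>>C[C:9](=[CH2:8])/[CH:5]=[CH:4]\[NH:3]C1CC1`. The pair shown is made of two reactions of a single class: from left to right as drawn, a [1,5] sigmatropic shift of hydrogen from a methyl group, cis to the imine carbon and facing the lone pair of nitrogen, to the nitrogen of a 1-azadiene, giving a dienamine each time.

Common to the trifluoromethyl member and the cyclopropyl member is a chain of five heavy atoms, C8, C9, C5, C4 and N3, and a methyl group on C9 that carries no label. On the left-hand side of each reaction stands the azadiene, an imine with N3 as its nitrogen and C4 as its carbon, in which C8 is a methyl carbon bearing H8. On the right-hand side stands the dienamine, in which C8 is a methylene end and N3 is an amine nitrogen bearing the former H8. The N3-H8 bond is new on the right-hand side, and the C8-H8 bond is gone from it. C8-C9 rises to a double bond, C5-C4 rises to a double bond, C9-C5 drops to a single bond, and C4-N3 drops to a single bond. The one group that is changed is the substituent on N3: a trifluoromethyl group in the trifluoromethyl member, a cyclopropyl group in the cyclopropyl member. On both sides of each reaction this group is attached directly to N3, an atom whose bonds change, through a carbon atom that carries no label.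

Lower means more negative or less positive, and a lower member is named only where the two differ by more than 1.0 kcal/mol; the four reaction energies are electronic energies, computed for the gas phase; the four numbers rest on the structures optimised at B3LYP-D3(BJ)/def2-SVP; both reaction energies are defined alike: the difference between the reactant and the product, each at its lowest located minimum, with the left-hand side subtracted. At B3LYP-D3(BJ)/def2-SVP, 4.7 kcal/mol is computed as the reaction energy of the trifluoromethyl member, 6.0 kcal/mol as that of the cyclopropyl member; the two differ by 1.3 kcal/mol, with the trifluoromethyl member the lower. The trifluoromethyl member's reaction energy at B3LYP-D3(BJ)/def2-TZVP amounts to 5.7 kcal/mol, the cyclopropyl member's to 6.5 kcal/mol; with a difference of 0.8 kcal/mol no lower member is named. The difference, the cyclopropyl member's reaction energy less the trifluoromethyl member's, is what a formal exchange would cost or give: the cyclopropyl member's reaction forwards together with the trifluoromethyl member's backwards. On going from B3LYP-D3(BJ)/def2-SVP to B3LYP-D3(BJ)/def2-TZVP the reaction energy of the trifluoromethyl member shifts by +1.0 kcal/mol, the one of the cyclopropyl member by +0.5 kcal/mol; the difference between the two changes by 0.5 kcal/mol, from +1.3 kcal/mol to +0.8 kcal/mol. For this class the count runs over 57 pairs, which draw on 46 reactions: the median sizes are 0.3 kcal/mol for the shift of a reaction energy and 0.2 kcal/mol for the change of a difference; in eight pairs out of ten the change stays at 0.8 kcal/mol or less; a lower member can be named at B3LYP-D3(BJ)/def2-SVP in 50 pairs: at B3LYP-D3(BJ)/def2-TZVP the same member is lower in 46, the other in none, and the call is too close in 4; that count includes this pair. For one more pair from the class, the difference at B3LYP-D3(BJ)/def2-SVP is kept as the estimate at B3LYP-D3(BJ)/def2-TZVP, with 0.8 kcal/mol either way covering eight cases out of ten; the lower member stays the lower in 46 of 50 pairs that can be ranked; the 0.2 kcal/mol of a difference compares with 0.3 kcal/mol for a reaction energy on its own: larger, though not double; the accuracy of either level is not what these counts test. This pair's own difference changes by 0.5 kcal/mol between the two settings, within the rule's 0.8 kcal/mol; the ranking that can be given at B3LYP-D3(BJ)/def2-SVP, with the trifluoromethyl member lower, is too close to call at B3LYP-D3(BJ)/def2-TZVP.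

How often such an estimate holds was counted on some computed cases of the class; for further cases it may hold less often.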